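`C/[N:4]=[C:8](\C)[O:5][c:2]1ccc(C(=O)C(F)(F)F)cc1`

Study notes, reacting atoms first, as drawn: C2 is a benzene ring carbon bonded to O5, O5 links on to C8, C8 carries a methyl group and a double bond to N4, and N4 carries a second methyl group: `C/[N:4]=[C:8](\C)[O:5][c:2]1ccc(C(=O)C(F)(F)F)cc1>>C[N:4]([C:8](C)=[O:5])[c:2]1ccc(C(=O)C(F)(F)F)cc1`. As drawn, from left to right, this step is a Chapman rearrangement.

The left-hand molecule is an aryl imidate. The ring carbon para to C2 bears a trifluoroacetyl group, and each of the two ring carbons flanking C2 bears a hydrogen. The right-hand molecule is an isomer of it, an amide whose nitrogen bears no hydrogen: N4 has three neighbours, namely C2, C8 and its methyl carbon, and C8 is a carbonyl carbon with O5 as its oxygen. One molecule on each side, both neutral, with no formal charge on any atom.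

The new bond on the product side is C2-N4, a single bond from the ring to nitrogen. Gone is C2-O5, and C2 passes from O5 to N4. O5 has two neighbours on the left, C2 and C8, and one on the right, C8. C8-N4 drops to a single bond. O5-C8 rises to a double bond. Counting carbonyl groups, the left-hand molecule has one, in the trifluoroacetyl group, and the right-hand molecule has two.

Only the level of the energy changes: the geometries are those of B3LYP-D3(BJ)/def2-SVP; each reaction energy is taken between the reactant and the product, each at its lowest located minimum; the comparison is of electronic energies in the gas phase. For this step the calculation gives a reaction energy of -19.7 kcal/mol at B3LYP-D3(BJ)/def2-SVP and of -18.6 kcal/mol at ωB97M-V/def2-TZVP; that is a shift of +1.1 kcal/mol. Among the 151 steps counted for this class, the median shift is +1.2 kcal/mol and eight of ten fall between 0.0 kcal/mol and +2.1 kcal/mol; this step is among those counted and lies inside that span. As to a further step of the class, add 1.2 kcal/mol to its reaction energy at B3LYP-D3(BJ)/def2-SVP to estimate the one at ωB97M-V/def2-TZVP, give or take 1.2 kcal/mol (how far the span above reaches from its median); the margin is on the shift between the two levels alone, not on how accurate either level is. Applied to this step, the rule turns -19.7 kcal/mol into -18.5 kcal/mol (plus 1.2 kcal/mol), where ωB97M-V/def2-TZVP gives -18.6 kcal/mol, a gap of 0.1 kcal/mol, inside the margin.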